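`CC(=O)C[C@:7]1([Cl:9])[N:4]=[N:2]1`

What has to be made and broken at C7 in `CC(=O)C[C@:7]1([Cl:9])[N:4]=[N:2]1>>CC(=O)C[C:7][Cl:9].[N:4]#[N:2]`? As drawn, from left to right, this step is a loss of dinitrogen from a diazirine to a carbene. C7-N4 and C7-N2 break, and the drawing shows no new bond between atoms that were apart. The reactant `CC(=O)C[C:7]1([Cl:9])[N:4]=[N:2]1` is a three-membered ring of C7, N4 and N2, with a double bond between the two nitrogens. C7 is the one carbon of the ring and carries two groups outside it: the chlorine Cl9 and a methylene group, whose other neighbour is the carbonyl carbon of a methyl ketone. Two molecules stand on the product side. The carbene `CC(=O)C[C:7][Cl:9]` has C7 bonded to Cl9 and to that methylene carbon, two neighbours in all, with no charge drawn. The other product, `[N:4]#[N:2]`, is dinitrogen, with N4 and N2 joined by a triple bond. Reaction energies are differences between the separate, relaxed molecules of the two sides; the geometries come from B3LYP-D3(BJ)/def2-SVP and stay the same at both levels; all energies are electronic energies in the gas phase. This step's reaction energy reads 13.7 kcal/mol at B3LYP-D3(BJ)/def2-SVP and 5.2 kcal/mol at B3LYP-D3(BJ)/def2-TZVP, a shift of -8.5 kcal/mol. For this class (107 counted steps), the median shift is -7.9 kcal/mol, with eight of ten between -8.5 kcal/mol and -7.2 kcal/mol; among those counted, this step lies at the lower end of that span. Given a further step of the class, take 7.9 kcal/mol off its reaction energy at B3LYP-D3(BJ)/def2-SVP to estimate the one at B3LYP-D3(BJ)/def2-TZVP, with a margin of 0.7 kcal/mol, that span's farthest reach from its median; the margin tells how well the one level can stand in for the other in this class, not how accurate either is. For this step the rule yields 13.7 kcal/mol less 7.9 kcal/mol, that is 5.8 kcal/mol; the calculation at B3LYP-D3(BJ)/def2-TZVP has 5.2 kcal/mol; the difference, 0.6 kcal/mol, is inside the margin.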